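Student: If I draw `N=C=C/C=C/N` and ask it to close to `[H]/N=C1\C=CC1N`, where on the path does the top lie, and how high is it?

Tutor: Start with what is drawn. With labels the reactant is `N=[C:1]=[CH:7]/[CH:3]=[CH:9]/N`. C1 is the middle carbon of a cumulated unit: on one side it carries an imine nitrogen, on the other it is doubly bonded to C7. C7 is singly bonded to C3, and C3 is doubly bonded to C9, the chain end that bears the amino group. In the product `[H]/N=[C:1]1\[CH:7]=[CH:3][CH:9]1N` these four carbons make a ring, the imine nitrogen stays outside the ring on C1, and C9 keeps its amino group.

Now the bonds. C9-C1 forms, the only new bond. C9-C3 drops to a single bond. C3-C7 rises to a double bond. C7-C1 drops to a single bond. At the transition state the reacting atoms form a ring of four atoms.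

What would one expect from the structures alone? A forecaster reasoned that this is a ring closure of a four-electron pi system, in which the end carbons would have to rotate for their orbitals to overlap. It thought that the cumulated carbon should already be partly prepared for the new bond, and that this should make closure easier than for a plain diene. The forecaster argued that the imine nitrogen would help C9 come in. It reasoned that the amino group would help overlap but would have to twist out of conjugation. In the forecaster's view the saddle point should show a new bond already shortened in a geometry short of the ring, which would place it midway along the path. The forecaster pictured a single event with no intermediate, so one transition state was expected.

Now we walk the computed path, and two conventions come along. For energies, unless something else is named, an energy here is an electronic energy at B3LYP-D3(BJ)/def2-SVP in the gas phase, and a barrier is counted from the minimum at the reactant end of the path. For bonding, bond orders are Wiberg bond orders in the IAO basis.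

Watch the distance between the two chain ends at the top of the profile: 41% into the stretch of the path in which the bonds change, the electronic energy at B3LYP-D3(BJ)/def2-SVP in the gas phase stands at 31.4 kcal/mol above the minimum at the reactant end of the path; C9-C1 is 2.11 Å long (bond order 0.42). Regarding the location of the saddle point, the blind forecast that the transition state would be central holds: judged by how far the bond changes have come, the transition state is central.

The climb itself comes out as a 31.4 kcal/mol barrier in electronic energy above the minimum at the reactant end of the path at B3LYP-D3(BJ)/def2-SVP in the gas phase. Single points on the same geometries yield a 30.9 kcal/mol barrier in electronic energy above the minimum at the reactant end of the path at ωB97M-V/def2-TZVP//B3LYP-D3(BJ)/def2-SVP in the gas phase. As to the height, the blind forecast of 29.0 kcal/mol for the barrier in electronic energy above the minimum at the reactant end of the path at B3LYP-D3(BJ)/def2-SVP in the gas phase was 2.4 kcal/mol too low.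

Beyond the top, keep your eye on the same pair of atoms as the ring takes shape: 77% into the stretch of the path in which the bonds change, the electronic energy at B3LYP-D3(BJ)/def2-SVP in the gas phase stands at 19.4 kcal/mol above the minimum at the reactant end of the path; C9-C1 is 1.80 Å long (bond order 0.78).

The blind forecast that the path would run in one stage holds: the path has a single stage.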